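I start with what is drawn. In `C1CO[B:1]([CH2:3][CH:9]=[CH2:6])O1` boron B1 sits in a five-membered ring between two oxygen atoms, and its third bond goes to the methylene carbon C3. C3 is joined to C9, and C9 carries a double bond to the terminal methylene C6. So an allyl group hangs on boron. The other molecule, `[CH2:7]=[O:2]`, is only a carbonyl group with two hydrogens on C7.

Now the product, `C1CO[B:1]([O:2][CH2:7][CH2:6][CH:9]=[CH2:3])O1`. O2 is bonded to B1. C7 is bonded to C6. C3 is free of boron and has become a terminal alkene carbon. I write the changes down. C6-C7 forms. B1-O2 forms. C3-B1 breaks. C9-C3 rises to a double bond. C6-C9 drops to a single bond. O2-C7 drops to a single bond. I count the atoms involved: B1, O2, C7, C6, C9, C3. At the saddle point the reacting atoms form a ring of six atoms, and its shape is a boat.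

The saddle point and the minima on both sides were optimised at B3LYP-D3(BJ)/def2-SVP in the gas phase. The other levels are single points on those geometries. Two questions stay open. How high is the barrier? How far does the number differ from one level to another?

I need a convention before any energy: barriers are counted from the separated molecules; unless something else is named they are given in electronic energy, in the gas phase, at B3LYP-D3(BJ)/def2-SVP.

Shifts come before barriers. I take the levels by name, and I begin with the other basis set. In the calculation, going from B3LYP-D3(BJ)/def2-SVP to B3LYP-D3(BJ)/6-31G(d)//B3LYP-D3(BJ)/def2-SVP, in electronic energy in the gas phase, moves the barrier, counted from the separated molecules, by 0.7 kcal/mol, which counts as about the same. Next I take that basis set with the level that carries no dispersion label in its name; going from B3LYP-D3(BJ)/def2-SVP to B3LYP/6-31G(d)//B3LYP-D3(BJ)/def2-SVP, in electronic energy in the gas phase, raises the barrier, counted from the separated molecules, by 7.3 kcal/mol. Then I turn to the two remaining levels. For one of them, going from B3LYP-D3(BJ)/def2-SVP to ωB97X-D/def2-SVP//B3LYP-D3(BJ)/def2-SVP, in electronic energy in the gas phase, raises the barrier, counted from the separated molecules, by 3.6 kcal/mol. For the other, going from B3LYP-D3(BJ)/def2-SVP to ωB97M-V/def2-TZVP//B3LYP-D3(BJ)/def2-SVP, in electronic energy in the gas phase, raises the barrier, counted from the separated molecules, by 5.5 kcal/mol.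

Now the barriers themselves, same order. The geometry's own level gives a 3.7 kcal/mol barrier in electronic energy above the separated molecules at B3LYP-D3(BJ)/def2-SVP in the gas phase. The single point with the other basis set yields a 4.4 kcal/mol barrier in electronic energy above the separated molecules at B3LYP-D3(BJ)/6-31G(d)//B3LYP-D3(BJ)/def2-SVP in the gas phase. Next comes a 10.9 kcal/mol barrier in electronic energy above the separated molecules at B3LYP/6-31G(d)//B3LYP-D3(BJ)/def2-SVP in the gas phase. After that I find a 7.3 kcal/mol barrier in electronic energy above the separated molecules at ωB97X-D/def2-SVP//B3LYP-D3(BJ)/def2-SVP in the gas phase. The remaining entry is a 9.2 kcal/mol barrier in electronic energy above the separated molecules at ωB97M-V/def2-TZVP//B3LYP-D3(BJ)/def2-SVP in the gas phase.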